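Let us start with the drawing, `Cl/[CH:3]=[CH:4]/[CH:8]=[CH2:1].Brc1ccc(C[CH:5]=[O:7])cc1>>Cl[C@H:3]1[CH:4]=[CH:8][CH2:1][O:7][C@H:5]1Cc1ccc(Br)cc1`, and read what sits on each reacting atom. In the left-hand molecule C3 carries the chlorine and one hydrogen, C3-C4 is drawn double, C4-C8 is drawn single, and C8-C1 is drawn double, with C1 a methylene end. In the other molecule C5 and O7 make up an aldehyde group, and C5 carries a methylene group that links it to a benzene ring with a bromine para to that link. The step drawn here, read from left to right, is a hetero-Diels-Alder reaction of a diene with a heterodienophile. Reading across the arrow, we see that two bonds form, C3-C5 and C1-O7, and they close a ring of six atoms in the product. C5-O7 drops to a single bond. C3-C4 drops to a single bond, and so does C8-C1, while C4-C8 rises to a double bond. The chlorine stays on C3, now a ring carbon next to C5, and C5 keeps its bromophenylmethyl arm.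

We have one saddle point for this step. It is endo, and its reacting atoms form a ring of six atoms. It was optimised, with the minima on both sides, at B3LYP-D3(BJ)/def2-SVP. Every other level we write up here is a single point on those structures. So two questions go on the board. How high does the saddle point stand above the separated molecules, and how far does that number differ from level to level? And what does the reaction energy come to at each level?

Unless something else is named, an energy here is an electronic energy at B3LYP-D3(BJ)/def2-SVP in the gas phase and a barrier is counted from the separated molecules. The calculation gives a barrier of 15.8 kcal/mol above the separated molecules, in electronic energy at B3LYP-D3(BJ)/def2-SVP in the gas phase. For the whole step we write down a reaction energy of -29.4 kcal/mol between the separate, relaxed molecules of the two sides, in electronic energy at B3LYP-D3(BJ)/def2-SVP in the gas phase.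

Now the single points, one name at a time. We begin that column with a barrier of 28.7 kcal/mol above the separated molecules, in electronic energy at B3LYP/6-31G(d)//B3LYP-D3(BJ)/def2-SVP in the gas phase. The step itself comes to a reaction energy of -20.4 kcal/mol between the separate, relaxed molecules of the two sides, in electronic energy at B3LYP/6-31G(d)//B3LYP-D3(BJ)/def2-SVP in the gas phase. With B3LYP-D3(BJ)/def2-SVP as the reference, B3LYP/6-31G(d)//B3LYP-D3(BJ)/def2-SVP gives a barrier, counted from the separated molecules, that is 12.9 kcal/mol higher, in electronic energy in the gas phase.

The next entry is a barrier of 14.6 kcal/mol above the separated molecules, in electronic energy at PBE0-D3(BJ)/def2-SVP//B3LYP-D3(BJ)/def2-SVP in the gas phase. Beside it we note a reaction energy of -37.1 kcal/mol between the separate, relaxed molecules of the two sides, in electronic energy at PBE0-D3(BJ)/def2-SVP//B3LYP-D3(BJ)/def2-SVP in the gas phase. With B3LYP-D3(BJ)/def2-SVP as the reference, PBE0-D3(BJ)/def2-SVP//B3LYP-D3(BJ)/def2-SVP gives a barrier, counted from the separated molecules, that is 1.2 kcal/mol lower, in electronic energy in the gas phase.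

Then comes a barrier of 23.3 kcal/mol above the separated molecules, in electronic energy at M06-2X/def2-TZVP//B3LYP-D3(BJ)/def2-SVP in the gas phase. Its companion on the board is a reaction energy of -29.6 kcal/mol between the separate, relaxed molecules of the two sides, in electronic energy at M06-2X/def2-TZVP//B3LYP-D3(BJ)/def2-SVP in the gas phase. With B3LYP-D3(BJ)/def2-SVP as the reference, M06-2X/def2-TZVP//B3LYP-D3(BJ)/def2-SVP gives a barrier, counted from the separated molecules, that is 7.5 kcal/mol higher, in electronic energy in the gas phase.

Last on the board stands a barrier of 23.0 kcal/mol above the separated molecules, in electronic energy at ωB97M-V/def2-TZVP//B3LYP-D3(BJ)/def2-SVP in the gas phase. For the step we add a reaction energy of -29.7 kcal/mol between the separate, relaxed molecules of the two sides, in electronic energy at ωB97M-V/def2-TZVP//B3LYP-D3(BJ)/def2-SVP in the gas phase. With B3LYP-D3(BJ)/def2-SVP as the reference, ωB97M-V/def2-TZVP//B3LYP-D3(BJ)/def2-SVP gives a barrier, counted from the separated molecules, that is 7.2 kcal/mol higher, in electronic energy in the gas phase.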